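I start at the reactant end of the path, where every bond stands as drawn. The reaction is `C[C:1](=[O:5])[O:3][C@@H:8](C(=O)C(F)(F)F)[CH3:4]>>C[C:1]([OH:5])=[O:3].O=C(C(F)(F)F)[CH:8]=[CH2:4]`.

I read the left side atom by atom. C1 carries a methyl group, a double bond to O5 and a single bond to O3. O3 is joined to C8. C8 holds one hydrogen, the methyl carbon C4 and a carbonyl group that bears a trifluoromethyl group. C4 carries H4 and two further hydrogens. C8 is a stereocentre here.

Now the right side. It holds two molecules. One is the acid, with the former H4 on O5. The other has a double bond between C4 and C8, and the carbonyl group with its trifluoromethyl group stays on C8. C8 is no stereocentre there.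

As drawn, from left to right, this step is an ester pyrolysis (syn elimination of an acid from a carboxylic or carbonic ester).

I list what has to change. H4-O5 forms. H4-C4 breaks. C8-O3 breaks. That makes one bond formed and two broken. C4-C8 rises to a double bond. O3-C1 rises to a double bond. C1-O5 drops to a single bond.

I walk the atoms involved. H4 goes to O5, O5 is joined to C1, C1 to O3, O3 to C8, C8 to C4, and C4 holds H4. The walk closes on itself. At the transition state the reacting atoms form a ring of six atoms.

I fix my terms now. What follows is electronic energy at B3LYP-D3(BJ)/def2-SVP in the gas phase wherever nothing else is named, with each barrier counted from the minimum at the reactant end of the path. Also, by bond order is meant the Wiberg bond order in the IAO basis, by charge the IAO charge.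

I take the three drawn bonds and watch them: H4-O5, H4-C4 and C8-O3. At 6% of the stretch of the path in which the bonds change the electronic energy at B3LYP-D3(BJ)/def2-SVP in the gas phase is 21.8 kcal/mol above the minimum at the reactant end of the path, with H4-O5 at 1.89 Å (bond order 0.03), H4-C4 at 1.09 Å (0.90), C8-O3 at 1.57 Å (0.83).

Along the path the bonds change in one stage.

Where does the transition state lie? The transition state lies at 58% of the stretch of the path in which the bonds change.

How far have the bond changes come there? Judged by how far the bond changes have come at the transition state, 51% on average (under 40% early, over 60% late), the transition state is central; the per cent of the stretch says where it lies on the way, which is another measure.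

How high is that transition state? The climb comes out as a 47.1 kcal/mol barrier in electronic energy above the minimum at the reactant end of the path at B3LYP-D3(BJ)/def2-SVP in the gas phase, with a 52.0 kcal/mol barrier in electronic energy above the minimum at the reactant end of the path at ωB97M-V/def2-TZVP//B3LYP-D3(BJ)/def2-SVP in the gas phase beside it.

I go on along the path. How do H4-O5, H4-C4 and C8-O3 stand beyond the transition state? At 75% of the stretch of the path in which the bonds change the electronic energy at B3LYP-D3(BJ)/def2-SVP in the gas phase is 35.2 kcal/mol above the minimum at the reactant end of the path, with H4-O5 at 1.00 Å (bond order 0.71), H4-C4 at 1.68 Å (0.12), C8-O3 at 2.08 Å (0.12). At 75% of that stretch the path is not yet at its end: the energy there lies 24.7 kcal/mol above the minimum at the product end of the path. The calculation finds a reaction energy in electronic energy between the minima at the two ends of the path at B3LYP-D3(BJ)/def2-SVP in the gas phase that comes to 10.5 kcal/mol.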